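At the reactant end of the path, before any bond has started to change, the molecule is an open chain. The reaction as drawn is `C[C:5](=O)[O:4]/[C:6](C)=[C:9](/OC(F)(F)F)[C:7](C(F)(F)F)=[O:2]>>C[C:5](=O)[O:2]/[C:7](C(F)(F)F)=[C:9](/OC(F)(F)F)[C:6](C)=[O:4]`. The step drawn here, read from left to right, is a 1,5-shift of an acyl group between the two oxygens of an enol ester of a 1,3-dicarbonyl compound. In the reactant `C[C:5](=O)[O:4]/[C:6](C)=[C:9](/OC(F)(F)F)[C:7](=[O:2])C(F)(F)F`, the acyl group is an acetyl group: C5 carries a methyl group and a carbonyl oxygen, and its remaining bond goes to O4. O4 is the ester oxygen and stands on C6. C6 carries a methyl group and is joined by a double bond to C9. C9 is the middle carbon of the chain; it carries a trifluoromethoxy group, bound through that group's oxygen, and is joined by a single bond to C7. C7 carries a trifluoromethyl group and a double bond to O2, which bears no acyl group. Reading along O4, C6, C9, C7 and O2 gives a chain of five atoms, with C5 attached at one end and the open carbonyl oxygen at the other.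

The bonds made and broken both lie at C5: O2-C5 forms and O4-C5 breaks. The acetyl group moves as a whole from O4 to O2, and its methyl group and carbonyl oxygen stay attached to C5 throughout. In the same step the single and double bonds of the chain trade places. C6-O4 rises to a double bond, and C9-C6 drops to a single bond. C7-C9 rises to a double bond, and O2-C7 drops to a single bond.

In the product `C[C:5](=O)[O:2]/[C:7](=[C:9](/OC(F)(F)F)[C:6](C)=[O:4])C(F)(F)F`, O2 is the ester oxygen and stands on C7. C7 carries the trifluoromethyl group and the double bond to C9. C9 keeps the trifluoromethoxy group. C6, with its methyl group, is now the carbon of a ketone carbonyl group, with O4 as its oxygen. The two ends are isomers built from the same groups. In the reactant the ester oxygen stands on the carbon with the methyl group, and in the product it stands on the carbon with the trifluoromethyl group. How far a bond has come means the share that it has made of its change in Wiberg bond order between the path's two ends; energies are electronic, at B3LYP-D3(BJ)/def2-SVP, in the gas phase, counted from the minimum at the reactant end of the path. 13.8 kcal/mol is the barrier, +1.4 kcal/mol the reaction energy. The saddle point has O2-C5 at 1.79 Å (bond order 0.42) and O4-C5 at 1.82 Å (bond order 0.40). At the saddle point the two forming and breaking bonds have come 52% of their way on the mean; its class, 183 steps computed alike, has a median of 50%, with eight of ten from 49% to 51%: this step lies at the upper edge of that span, within a point of its end. These steps split at their median reaction energy, +0.3 kcal/mol: the half with the lower reaction energies has its saddle points at a median of 50%, the other half at 51%: within a point of each other: in this class the two halves do not part; this step is of the half with the higher reaction energies. Three classes, computed alike and ordered by their median reaction energies, each with that median and, behind it, the median of how far the bonds have come at its saddle points: a 1,3-dipolar cycloaddition of a nitrile imine to an alkyne, 156 steps: -108.0 kcal/mol, 15%; a concerted [3,3] rearrangement of an O-allylic thiono compound to the S-allylic thiolo compound, 38 steps: -10.3 kcal/mol, 43%; this step's class, 183 steps: +0.3 kcal/mol, 50%. Within one point of the median of this step's class: there lie eight of ten or more of its steps, and so much a next step of the class has to allow for.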